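Made and broken in `COC(=O)[C@@]1(OC(C)=O)C[C@@:1]2(C)[N:3]=[N:5][C@@H:8]1[N:2]=[N:9]2>>COC(=O)[C@@]1(OC(C)=O)C[C:1](C)=[N:3][N:5]=[CH:8]1.[N:2]#[N:9]`: C1-N9 and N2-C8 break, and nothing is made between atoms that start out apart. Start with the reactant, one neutral molecule. C1 and C8 are joined to each other by three links. One link is the pair N3 and N5, doubly bonded to each other, with N3 on C1 and N5 on C8. Another is the pair N9 and N2, also doubly bonded, with N9 on C1 and N2 on C8. The third is a two-carbon link made of a methylene group and a quaternary carbon. Any two of these links close a ring of six atoms. C1 carries a methyl group and is bonded to the methylene carbon. C8 carries one hydrogen and is bonded to the quaternary carbon, which holds a methyl ester group and an acetoxy group. Now the changes at the atoms: N9-N2 rises to a triple bond, and that pair leaves as dinitrogen. C1-N3 rises to a double bond, C8-N5 rises to a double bond, and N5-N3 drops to a single bond. The other product is a molecule with one ring of six atoms. In it C1 bears the methyl group and C8 its hydrogen, each now at one end of the new nitrogen-linked chain.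
A card (the numbers of one class's reactions, counted together) of this reaction's class rests on 49 reactions that we have computed ourselves; each is, as drawn, a retro-Diels-Alder loss of dinitrogen from the bridged adduct of an azine and an alkene or allene; without exception they start from the adduct of 3-methyl-1,2,4,5-tetrazine, pyridazine or a 1,2,4-triazine, and a monosubstituted alkene, an (E)-1,2-disubstituted alkene, a 1,1-disubstituted or trisubstituted alkene, or a cyclopropene; their size: 14 to 17 non-hydrogen atoms in all. Electronic energies throughout, at ωB97M-V/def2-TZVP//B3LYP-D3(BJ)/def2-SVP in the gas phase; barriers are measured from the minimum at the reactant end of the path. The barriers on the card centre on a median of 11.2 kcal/mol and, for eight of ten, stay between 9.3 kcal/mol and 12.3 kcal/mol. Estimating each member by the median of all the others gives a mean absolute error of 1.3 kcal/mol, and 88% of the members come out within two kcal/mol. This reaction's own estimate, made without it, is 10.9 kcal/mol. The calculation on this reaction itself puts the barrier at 11.2 kcal/mol. Of the card's barriers eight in ten fill a range, and this one lies inside it. The estimate is 0.3 kcal/mol too low; this miss is smaller than the card's mean error, 1.3 kcal/mol. Of the two breaking bonds the card counts, in each reaction, the shorter and the longer; at the saddle point, the shorter breaking bond (N2-C8 here) measures 1.77 Å to 1.82 Å in eight of ten of the card's reactions, 1.80 Å by the card's estimate and 1.79 Å in the calculation; the longer breaking bond (C1-N9 here) measures 1.81 Å to 1.86 Å in eight of ten of the card's reactions, 1.83 Å by the card's estimate and 1.81 Å in the calculation.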